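Read the groups around the reacting atoms off this drawing: `Clc1c2[n:7]cc(nc2ccc1)Oc1ccc(cc1)O[C@H](C(O)=O)C.[Br:4][CH2:5]c1ccc(F)cc1>>c1cc(O[C@@H](C)C(=O)O)ccc1Oc1nc2cccc(Cl)c2[n+:7](c1)[CH2:5]c1ccc(F)cc1.[Br-:4]`. What flanks N7? It is a ring nitrogen with two carbon neighbours. One is a ring carbon bearing one hydrogen, and the next ring atom along carries the aryloxy group. The other is a fusion carbon, and that carbon is bonded to the carbon that carries the chlorine. And C5? It is a methylene carbon between Br4 and a benzene ring with fluorine in the para position. Which bonds change? N7-C5 forms and C5-Br4 breaks. In the product N7 carries a formal positive charge and Br4 stands alone as bromide. What happens here is a substitution of halide by a pyridine-type ring nitrogen.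

What would you expect from these structures? The forecaster reasoned that N7 would be a poor nucleophile because the other ring nitrogen and the chlorine would withdraw electron density. It reasoned that the chlorine near N7 would add to the barrier and keep the forming bond somewhat long. Two neutral molecules should give a separated cation and anion, so the forecaster expected a steep climb. The forecaster expected the benzene ring on C5 to lower the barrier and give a loose transition state. The forecaster thought that the entropic cost of bringing two molecules together would add to the electronic barrier. It expected C5-Br4 to be stretched and N7-C5 to be fairly far along.

Now compare the pictures. On the reactant side you find C5-Br4 at 1.96 Å at the reactant end of the path. At the transition state the calculation shows 1.81 Å for N7-C5 and 2.75 Å for C5-Br4 at the transition state. On the product side stands N7-C5 measuring 1.49 Å at the end of the path. Take the forming bond: the blind forecast of 2.05 Å for N7-C5 in the transition state is 0.24 Å longer than the calculated value. The forecast of 2.52 Å for C5-Br4 is 0.23 Å shorter than the calculated value.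

How much of each bond is present at the transition state? GFN2-xTB supplied charges and Wiberg bond orders. The optimised structure carries a bond order of 0.59 for N7-C5 at the transition state and a bond order of 0.19 for C5-Br4. Which partner gives electrons? The substrate has given up charge at the saddle point, and the fluorobenzyl bromide has taken up charge at the saddle point.

How high is this saddle point? OrbMol v2 (a neural network potential) gave energies and coordinates. Gas-phase free energy (298 K, 1 atm, low modes treated after Grimme) is meant, counted from the separated molecules, where nothing else is named. For this step the calculation yields a 51.7 kcal/mol barrier. The blind guess of 36.0 kcal/mol for the barrier lies 15.7 kcal/mol under the calculated value. The path was followed from one initial conformer. The potential was built to copy ωB97M-V in def2-TZVPD.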